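`COCc1ccc(/[N:6]=[CH:1]/[C:8](C)=[N+:9]=[N-:4])cc1`

On the imine nitrogen N6 sits an aryl ring that carries a methoxymethyl group, C1 next to it bears one hydrogen, and C8 bears a methyl group and the diazo nitrogens N9 and N4: `COCc1ccc(/[N:6]=[CH:1]/[C:8](C)=[N+:9]=[N-:4])cc1>>COCc1ccc(-[n:6]2[cH:1][c:8](C)[n:9][n:4]2)cc1`. The step drawn here, read from left to right, is a ring closure of an alpha-diazoimine to a 1,2,3-triazole. The new bond is N6-N4, and it joins the two ends of the chain. In the drawing, C1-C8 rises to a double bond, and N6-C1 and C8-N9 drop to single bonds. The drawn product has a five-membered ring with three nitrogens in it, and the aryl ring and the methyl group stay where they were.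

The forecaster reasoned that the lone pair on N6 would attack the end nitrogen N4. It pictured the closure as a pericyclic one. The aryl ring should slow that attack slightly, and the methyl group should help a little. The forecaster assumed that the chain would need no isomerisation ahead of closure, because its ends would already be held close. It concluded that ends held this way would make for an easy closure. The forecaster reasoned that an open-chain diazo compound would be high in energy and that the triazole ring would be far more stable. It argued that no bond would break on the way, and it expected a strong release of energy.

How high is the climb, and how much comes out at the end? Unless something else is named, an energy here is an electronic energy at ωB97M-V/def2-TZVP on geometries from B3LYP-D3(BJ)/def2-SVP in the gas phase, and a barrier is counted from the minimum at the reactant end of the path. The open chain meets a barrier of 8.9 kcal/mol in electronic energy above the minimum at the reactant end of the path at ωB97M-V/def2-TZVP//B3LYP-D3(BJ)/def2-SVP in the gas phase. On that height, the blind forecast of 12.0 kcal/mol for the barrier in electronic energy above the minimum at the reactant end of the path at ωB97M-V/def2-TZVP//B3LYP-D3(BJ)/def2-SVP in the gas phase was 3.1 kcal/mol too high.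

The same saddle point can be quoted in other kinds of energy. Zero-point energy brings a barrier of 8.7 kcal/mol in electronic energy with zero-point energy above the minimum at the reactant end of the path at ωB97M-V/def2-TZVP//B3LYP-D3(BJ)/def2-SVP in the gas phase. Enthalpy gives a barrier of 8.0 kcal/mol in enthalpy above the minimum at the reactant end of the path at ωB97M-V/def2-TZVP//B3LYP-D3(BJ)/def2-SVP in the gas phase. Free energy in the harmonic treatment comes with a barrier of 9.8 kcal/mol in free energy (harmonic, 1 atm) above the minimum at the reactant end of the path at ωB97M-V/def2-TZVP//B3LYP-D3(BJ)/def2-SVP in the gas phase.

The treatment of low modes after Grimme sets each vibration's entropy between that of a harmonic oscillator and that of a free rotor, closer to the rotor the softer the vibration, while zero-point energy and enthalpy stay harmonic. That treatment yields a barrier of 9.4 kcal/mol in free energy (low modes after Grimme, 1 atm) above the minimum at the reactant end of the path at ωB97M-V/def2-TZVP//B3LYP-D3(BJ)/def2-SVP in the gas phase. The standard state is the last thing varied here. The harmonic treatment then stands at a barrier of 9.8 kcal/mol in free energy (harmonic, 1 M) above the minimum at the reactant end of the path at ωB97M-V/def2-TZVP//B3LYP-D3(BJ)/def2-SVP in the gas phase. The low modes after Grimme come with a barrier of 9.4 kcal/mol in free energy (low modes after Grimme, 1 M) above the minimum at the reactant end of the path at ωB97M-V/def2-TZVP//B3LYP-D3(BJ)/def2-SVP in the gas phase.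

Now the end of the path, the triazole. The step shows a reaction energy in electronic energy between the minima at the two ends of the path at B3LYP-D3(BJ)/def2-SVP in the gas phase that comes to -21.2 kcal/mol. It also shows a reaction energy in electronic energy between the minima at the two ends of the path at ωB97M-V/def2-TZVP//B3LYP-D3(BJ)/def2-SVP in the gas phase that comes to -26.3 kcal/mol. The blind forecast of -35.0 kcal/mol for the reaction energy in electronic energy between the minima at the two ends of the path at ωB97M-V/def2-TZVP//B3LYP-D3(BJ)/def2-SVP in the gas phase was 8.7 kcal/mol too low.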